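In the reaction as drawn, `CO/[CH:4]=[CH:9]/[CH:5]=[CH:2]/C.N#C[C:8]#[CH:1]>>CO[C@@H:4]1[CH:9]=[CH:5][C@H:2](C)[CH:1]=[C:8]1C#N`, a methoxy group sits on C4 and a methyl group on C2, the two ends of a chain of four carbons, while a cyano group sits on C8, one end of a carbon-carbon triple bond whose other end, C1, bears a hydrogen. The step drawn here, read from left to right, is a Diels-Alder reaction with an alkyne as the dienophile.

The diene carries double bonds at C9-C4 and C2-C5, joined by the single bond C5-C9. Its inner atoms, C9 and C5, each bear a hydrogen and no further group, and its end atoms, C4 and C2, each bear one hydrogen beside the methoxy or methyl group. In the alkyne, the cyano group is attached directly to the reacting triple bond, and its own carbon-nitrogen triple bond is unchanged in the step.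

Two bonds form. C2-C1 joins the methyl-bearing end of the diene to the hydrogen-bearing alkyne carbon, and C4-C8 joins the methoxy-bearing end to the cyano-bearing alkyne carbon. C9-C4 drops to a single bond, and C2-C5 drops to a single bond. C5-C9 rises to a double bond, and C1-C8 drops to a double bond. At the saddle point, the reacting atoms C4, C9, C5, C2, C1 and C8 form a ring of six atoms.

The product is a six-membered carbocycle. C4 now bears the methoxy group and one hydrogen, and C2 bears the methyl group and one hydrogen; each is a stereocentre as drawn. The methoxy and cyano groups stand on neighbouring ring atoms.

Barriers from the separated molecules, in electronic energy, in the gas phase, on geometries optimised at B3LYP-D3(BJ)/def2-SVP. 15.9 kcal/mol at M06-2X/def2-TZVP, 16.7 kcal/mol at ωB97M-V/def2-TZVP: this step's barrier moves by +0.8 kcal/mol between the two. Among the 78 steps of its class computed alike the median move is +0.1 kcal/mol; between -0.5 kcal/mol and +0.7 kcal/mol lie eight of ten: this step lies over the upper end of that span. A small median move, +0.1 kcal/mol: on a next step of this class computed alike allow for 0.6 kcal/mol around the barrier at M06-2X/def2-TZVP with the median added: so near the sum came to the barrier at ωB97M-V/def2-TZVP in eight of ten or more of these steps. This step's own sum, 16.0 kcal/mol, misses its barrier at ωB97M-V/def2-TZVP by 0.7 kcal/mol: more than the allowance.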